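`C[S@:2](=[O:3])[C:6](C)(Cc1c(F)c(F)c(F)c(F)c1F)[CH3:1]>>C[S:2][OH:3].C[C:6](Cc1c(F)c(F)c(F)c(F)c1F)=[CH2:1]`

`COC(C[C:6](C)([CH3:1])[S@@:2](C)=[O:3])OC>>COC(C[C:6](C)=[CH2:1])OC.C[S:2][OH:3]`

The two reactions shown share their class: either one, taken from left to right as drawn, is a sulfoxide syn elimination.

One group separates the two structures: the pentafluorophenyl member carries a benzene ring with five fluorine atoms where the dimethoxymethyl member carries a single carbon bearing two methoxy groups. The left-hand side of each reaction is one sulfoxide. Its sulfur, S2, bears a methyl group and the oxygen O3, and it is joined to the carbon C6. C6 also holds two methyl groups, one of them being C1 with its hydrogen H1, and a methylene carbon that leads to the changed group.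

The right-hand side of each reaction is two separate molecules. One is a small molecule with the chain of a methyl group, S2, O3 and H1, and it is the same molecule for both members. The other is an alkene, with C1 as its terminal methylene and C6 as its inner carbon.

H1-C1 breaks and C6-S2 breaks. H1-O3 forms. C1-C6 rises to a double bond. The sulfur-oxygen bond, drawn double on the left, is drawn single on the right.

In either member the changed group is on none of these atoms and next to none of them. On the left-hand side it hangs on the methylene carbon bonded to C6, with that one carbon between the group and C6. On the right-hand side it has that same place in the alkene.

Either member's reaction energy is a difference between the separate, relaxed molecules of the two sides: right-hand side less left-hand side; reactants and products keep the structures optimised at B3LYP-D3(BJ)/def2-SVP, at whichever level their energy is computed; what is compared throughout is the electronic reaction energy in the gas phase; lower means further towards the negative; at 1.0 kcal/mol or less apart, two reaction energies are too close to call.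

Taken at B3LYP-D3(BJ)/def2-SVP, the reaction energy is 13.6 kcal/mol in the pentafluorophenyl member's case and 13.5 kcal/mol in the dimethoxymethyl member's: a difference of 0.1 kcal/mol, too close to call.

The pentafluorophenyl member's reaction energy at B3LYP-D3(BJ)/def2-TZVP amounts to 17.5 kcal/mol, the dimethoxymethyl member's to 15.9 kcal/mol; the two differ by 1.6 kcal/mol, with the dimethoxymethyl member the lower.

The difference, the dimethoxymethyl member's reaction energy less the pentafluorophenyl member's, is what a formal exchange would cost or give: the dimethoxymethyl member's reaction forwards together with the pentafluorophenyl member's backwards.

The shifts from B3LYP-D3(BJ)/def2-SVP to B3LYP-D3(BJ)/def2-TZVP are +3.9 kcal/mol (the pentafluorophenyl member) and +2.4 kcal/mol (the dimethoxymethyl member): the difference goes from -0.1 kcal/mol to -1.6 kcal/mol, a change of 1.5 kcal/mol.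

The count for this class covers 80 pairs built from 76 reactions: a reaction energy shifts by 5.0 kcal/mol in the median, a difference by 0.7 kcal/mol (sizes only); eight in ten differences change by 1.2 kcal/mol at most; a lower member can be named at B3LYP-D3(BJ)/def2-SVP in 46 pairs: at B3LYP-D3(BJ)/def2-TZVP the same member is lower in 41, the other in none, and the call is too close in 5; this pair is one of the pairs counted for the class.

Looking ahead to the next pair of this class, the difference at B3LYP-D3(BJ)/def2-TZVP can be put equal to the one at B3LYP-D3(BJ)/def2-SVP, a rule that is off by 1.2 kcal/mol or less eight times out of ten; the ranking is kept in 41 of 46 ranked pairs; a difference changes by 0.7 kcal/mol in the median, a reaction energy on its own shifts by 5.0 kcal/mol: at least twice as much; what is measured is the change of level, not the error of either level.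

The rule, applied to this pair, misses by 1.5 kcal/mol, outside the 1.2 kcal/mol allowed; and a ranking is possible at B3LYP-D3(BJ)/def2-TZVP (the dimethoxymethyl member lower) but not at B3LYP-D3(BJ)/def2-SVP.

How often such an estimate holds was counted on some computed cases of the class; for further cases it may hold less often.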